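On the alpha-oxoketene `C[C:6](=[O:8])[C:1](=[C:7]=[O:2])C(C)C`, C1 carries an isopropyl group and stands between two carbons: C6, which bears a methyl group and the carbonyl oxygen O8, and the ketene carbon C7, which is doubly bonded to O2. On the alkyne `[CH:10]#[C:3]C`, C3 carries a methyl group and the terminal carbon C10 carries a hydrogen. The reaction as drawn is `CC(C)[C:1]([C:6](C)=[O:8])=[C:7]=[O:2].C[C:3]#[CH:10]>>CC(C)[c:1]1[c:6](C)[o:8][c:3](C)[cH:10][c:7]1=[O:2]`. The step drawn here, read from left to right, is a [4+2] cycloaddition of an alpha-oxoketene with an alkyne to a 4H-pyran-4-one. Two bonds form: O8-C3 and C7-C10. The product `C[c:3]1[cH:10][c:7](=[O:2])[c:1](C(C)C)[c:6](C)[o:8]1` holds a six-membered ring with one ring oxygen. In it O2 stays on C7 as the ketone oxygen, and the isopropyl group stays on C1.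

The forecaster reasoned that the acetyl group and the cumulated carbonyl would make C7 strongly electrophilic. It expected C10 to be the nucleophilic end of the alkyne. The methyl group on C3 should carry the positive character that would develop there. The forecaster thought that a carbonyl oxygen would be a poor nucleophile. C3 should become electrophilic only once C7-C10 was forming. The forecaster concluded that a single transition state would be dominated by C7-C10 formation. It pictured the path as running in two stages through that one saddle point. The forecaster argued that an unactivated alkyne would be a sluggish partner and that the ketene would lose its cumulene stabilization. It judged the height of the barrier from those two costs. It judged the transition state to be central.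

Along the path, unless something else is named, an energy here is an electronic energy at B3LYP-D3(BJ)/def2-SVP in the gas phase, and a barrier is counted from the complex of the two partners. By bond order is meant the Wiberg bond order in the IAO basis. Here the bonds to read are O8-C3 and C7-C10: 25% into the stretch of the path in which the bonds change, the electronic energy at B3LYP-D3(BJ)/def2-SVP in the gas phase stands at 19.3 kcal/mol above the complex of the two partners; O8-C3 is 2.38 Å long (bond order 0.08), C7-C10 is 2.09 Å long (0.29). Where does the transition state lie? The transition state comes at 31% of the stretch of the path in which the bonds change. The blind forecast that the transition state would be central does not hold: judged by how far the bond changes have come at the transition state, 23% on average (under 40% early, over 60% late), the transition state is early; the per cent of the stretch says where it lies on the way, which is another measure.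

How high is that saddle point? The calculation gives a barrier of 25.6 kcal/mol in electronic energy above the complex of the two partners at ωB97M-V/def2-TZVP//B3LYP-D3(BJ)/def2-SVP in the gas phase. The path itself has a barrier of 20.0 kcal/mol in electronic energy above the complex of the two partners at B3LYP-D3(BJ)/def2-SVP in the gas phase. The blind forecast of 25.0 kcal/mol for the barrier in electronic energy above the complex of the two partners at B3LYP-D3(BJ)/def2-SVP in the gas phase lies 5.0 kcal/mol over the calculated value.

Do O8-C3 and C7-C10 change together or one after the other? The blind forecast that C7-C10 would change before O8-C3 along the path holds: along the path O8-C3 lags behind C7-C10. In figures, C7-C10 is half changed at 40% of the stretch of the path in which the bonds change, and O8-C3 is half changed at 63% of that stretch. As for the shape of the path, the blind forecast that the path would run in two stages does not hold: the path has a single stage.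

Past the transition state, the bonds to read are again O8-C3 and C7-C10: 76% into the stretch of the path in which the bonds change, the electronic energy at B3LYP-D3(BJ)/def2-SVP in the gas phase stands at 12.4 kcal/mol below the complex of the two partners; O8-C3 is 1.79 Å long (bond order 0.73), C7-C10 is 1.54 Å long (0.95). The point at 76% of that stretch is not the path's end: its energy stands 47.5 kcal/mol above the minimum at the product end of the path. The whole step comes with a -59.9 kcal/mol reaction energy in electronic energy between the minima at the two ends of the path at B3LYP-D3(BJ)/def2-SVP in the gas phase.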